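The reactant `[H]/N=[CH:1]\[CH2:5]C[C:7]([NH2:2])=O` is an open chain with a carbon-nitrogen double bond at one end and a primary amide at the other. The imine carbon C1 carries a hydrogen and the methylene carbon C5. A second methylene group joins C5 to the amide carbon C7, and C7 bears the carbonyl oxygen and the amino nitrogen N2. With labels, the step is `[H]/N=[CH:1]\[CH2:5]C[C:7](=O)[NH2:2]>>O=[C:7]1C[CH2:5]1.[H]/N=[CH:1]\[NH2:2]`. Four bonds change. C5-C7 forms and so closes a three-membered ring that holds the carbonyl carbon, giving `O=[C:7]1C[CH2:5]1`. N2-C1 forms, which puts the amino group on the imine carbon in `[H]/N=[CH:1]\[NH2:2]`. C5-C1 breaks, and C7-N2 breaks. The four reacting atoms make up a ring of four atoms in the transition state.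

What would one expect from the structures alone? The forecaster reasoned that the ring of four reacting atoms, bridged by the second methylene group, would make a bicyclic and costly transition state. It reasoned further that the carbonyl would end up in a three-membered ring and that the amide would give up the delocalization of its nitrogen lone pair. Only the conjugation in the second product was thought to give something back, so the forecaster expected a very high barrier. On the sequence, the forecaster pictured N2 attacking C1 while C5-C1 stretched and C5 took on carbanion-like character. Closure of the small ring was expected to be the reluctant motion, so C5-C1 should change before C5-C7. The forecaster argued that so costly a step should have a late transition state. It inferred from the uneven timing that the path would run in two stages.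

Two conventions are needed for following the path: energies are given in electronic energy at B3LYP-D3(BJ)/def2-SVP in the gas phase, unless something else is named, and a barrier is counted from the minimum at the reactant end of the path, and bond orders are Wiberg bond orders in the IAO basis and charges are IAO charges.

The place to look near the reactant end is the imine carbon with its two changing bonds: 26% into the stretch of the path in which the bonds change, the electronic energy at B3LYP-D3(BJ)/def2-SVP in the gas phase stands at 78.8 kcal/mol above the minimum at the reactant end of the path; C5-C7 is 2.23 Å long (bond order 0.04), N2-C1 is 1.73 Å long (0.49), C5-C1 is 2.02 Å long (0.71), C7-N2 is 1.47 Å long (0.93). On these two bonds, along the path N2-C1 and C5-C1 change together. On the sequence at the methylene carbon: the blind forecast that C5-C1 would change before C5-C7 along the path holds: along the path C5-C1 changes before C5-C7. The amide nitrogen is the next centre to examine, and there along the path N2-C1 changes before C7-N2.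

Where does the top of the path lie? The calculation finds that the transition state lies at 51% of the stretch of the path in which the bonds change. On the position of the transition state: the blind forecast that the transition state would be late does not hold: judged by how far the bond changes have come, the transition state is central. At that geometry, C5-C1 is further along than C5-C7 at the transition state. On the shape of the path: the blind forecast that the path would run in two stages does not hold: along the path the bonds change in one stage.

The height of the climb comes next. The calculation gives a 93.2 kcal/mol barrier in electronic energy above the minimum at the reactant end of the path at B3LYP-D3(BJ)/def2-SVP in the gas phase. Single-point energies on the same geometries give a 96.9 kcal/mol barrier in electronic energy above the minimum at the reactant end of the path at ωB97M-V/def2-TZVP//B3LYP-D3(BJ)/def2-SVP in the gas phase. On the barrier: the blind forecast of 70.0 kcal/mol for the barrier in electronic energy above the minimum at the reactant end of the path at B3LYP-D3(BJ)/def2-SVP in the gas phase came out 23.2 kcal/mol too low.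

What remains is the product end, where the questions are how far N2 has left C7 and what the closed ring looks like: 99% into the stretch of the path in which the bonds change, the electronic energy at B3LYP-D3(BJ)/def2-SVP in the gas phase stands at 62.4 kcal/mol above the minimum at the reactant end of the path; C5-C7 is 1.48 Å long (bond order 0.96), N2-C1 is 1.39 Å long (1.11), C5-C1 is 2.88 Å long (0.00), C7-N2 is 2.17 Å long (0.15).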